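I start from the drawing: `C[N+:1](C)([C@H:7](c1ccccn1)[CH:9]=[CH2:8])[O-:3]>>C[N:1](C)[O:3][CH2:8]/[CH:9]=[CH:7]/c1ccccn1`. As drawn, from left to right, this step is a [2,3]-Meisenheimer rearrangement of an allylic amine oxide. The forecaster reasoned that the pull toward the product should be strong. I check what there is to see, atom by atom. One step, one drawing, nothing else to go on.

On the left, N1 carries two methyl groups, O3 and C7, and it bears the formal plus charge. O3 bears the formal minus charge. C7 carries a hydrogen, a pyridine ring and a vinyl group made of C9 and C8. On the right, N1 is neutral and keeps its two methyl groups and O3. O3 is now bonded to C8, which has become a methylene group. The double bond now links C9 and C7, next to the pyridine ring. C7-N1 breaks. C8-O3 forms. C8-C9 drops to a single bond. C9-C7 rises to a double bond. I commit to this map.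

Now the forecaster's road from the map to its guesses. The forecaster argued that the charged nitrogen-oxygen pair would give way to a neutral nitrogen-oxygen single bond. It expected the new double bond to end up conjugated with the pyridine ring. The forecaster concluded that so exergonic a step should pass an early transition state. The forecaster thought the pyridine ring would stabilise the carbon losing its nitrogen. It reasoned that the same ring would accept the conjugation building at the saddle point. It judged that these effects should lower the barrier against a plain allylic amine oxide. The forecaster guessed a single figure for that barrier. The forecaster expected C7-N1 to be stretched yet unbroken at the saddle point. It expected C8-O3 to be still long there.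

I keep the questions apart: height, lengths, position. I turn to the calculation, and I fix the meaning of its energies. Unless something else is named, an energy here is a free energy (harmonic, 1 M) at ωB97X-D/def2-TZVP on geometries from B3LYP-D3(BJ)/def2-SVP in the gas phase and a barrier is counted from the minimum at the reactant end of the path. The two ends come first. The calculation assigns the step a -21.3 kcal/mol reaction energy in free energy (harmonic, 1 M) between the minima at the two ends of the path at ωB97X-D/def2-TZVP//B3LYP-D3(BJ)/def2-SVP in the gas phase. That settles the end points, and I move to the pass.

Does the medium move the climb? At B3LYP-D3(BJ)/def2-SVP, in electronic energy, the SMD (solvation model based on density) continuum model of acetonitrile in place of the gas phase moves the barrier, counted from the reactant at its lowest located minimum, by 0.2 kcal/mol: the two values count as about the same. At B3LYP-D3(BJ)/def2-SVP, in electronic energy, the SMD (solvation model based on density) continuum model of toluene in place of the gas phase moves the barrier, counted from the reactant at its lowest located minimum, by 0.1 kcal/mol: the two values count as about the same. I note both and go on to the height itself. The barrier in free energy (harmonic, 1 M) above the minimum at the reactant end of the path in the gas phase, always with the saddle point and the minima on both sides as optimised at B3LYP-D3(BJ)/def2-SVP, comes to 0.8 kcal/mol at B3LYP-D3(BJ)/def2-SVP, 1.6 kcal/mol at B3LYP/6-31G(d), 6.4 kcal/mol at M06-2X/6-31G(d), 4.0 kcal/mol at ωB97X-D/def2-SVP and 5.5 kcal/mol at ωB97X-D/def2-TZVP. The blind forecast of 20.0 kcal/mol for the barrier in free energy (harmonic, 1 M) above the minimum at the reactant end of the path at ωB97X-D/def2-TZVP//B3LYP-D3(BJ)/def2-SVP in the gas phase lies 14.5 kcal/mol over the calculated value.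

Now the saddle point. The optimised structure has a single imaginary frequency of 87i cm-1. What moves in that mode? Of the stretching of the two forming and breaking bonds in the imaginary mode, C7-N1 makes up 87%. Of the stretching of the two forming and breaking bonds in the imaginary mode, C8-O3 makes up 13%.

I take the breaking bond now. The reactant has a C7-N1 distance of 1.62 Å at the reactant end of the path. The saddle point has a C7-N1 distance of 1.84 Å at the transition state. The forecast of 2.15 Å for C7-N1 is 0.31 Å longer than the calculated value.

On to the forming bond. The product has a C8-O3 distance of 1.42 Å at the product end of the path. At the saddle point I find a C8-O3 distance of 2.71 Å at the transition state. On this distance, the forecast of 2.05 Å for C8-O3 is 0.66 Å shorter than the calculated value.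

Distances are one ruler, and I want a second. By bond order is meant the Wiberg bond order in the IAO basis, by charge the IAO charge, at B3LYP-D3(BJ)/def2-SVP. The two bonds I started with stand at a bond order of 0.58 for C7-N1 at the transition state and a bond order of 0.08 for C8-O3. The allylic frame has a bond order of 1.12 for C9-C7 and a bond order of 1.85 for C8-C9.

Charge is my next check. The oxide oxygen has -0.68 e on O3 at the reactant end of the path and -0.57 e on O3 at the transition state. The nitrogen has 0.28 e on N1 at the reactant end of the path and 0.26 e on N1 at the transition state.

One question remains: where on the path does the saddle point sit? C7-N1 has made 27% of its change in bond order, and C8-O3 has made 5% of its change in bond order. C7-N1 is further along than C8-O3 at the transition state. The two forming and breaking bonds have made 16% of their change in bond order on average at the transition state. The blind forecast that the transition state would be early holds: the saddle point is early.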